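Which bonds must change, and between which labelled atoms, in the step `Cc1cccc(-[n:6]2[n:2][c:9](C)[o:1][c:3]2=O)c1>>Cc1cccc([N-:6][N+:2]#[C:9]C)c1.O=[C:3]=[O:1]`? C9-O1 and N6-C3 break, and no bond forms between atoms that were apart. The step drawn here, read from left to right, is a loss of carbon dioxide from a 1,3,4-oxadiazol-2(3H)-one to a nitrile imine. The reactant `Cc1cccc(-[n:6]2[n:2][c:9](C)[o:1][c:3]2=O)c1` is a five-membered ring of N6, N2, C9, O1 and C3. In that ring N6 is bonded to N2, N2 is double-bonded to C9, and O1 bridges C9 and C3. N6 bears a phenyl ring with a methyl group in the meta position, C9 bears a methyl group, and C3 bears an exocyclic carbonyl oxygen. The two cuts leave C3 bonded only to its carbonyl oxygen and O1, and C3-O1 rises to a double bond in `O=C=O`. C9-N2, drawn double in the ring, is drawn triple in `C[C:9]#[N+:2][N-:6]c1cccc(C)c1`, an open chain from N6 through N2 to C9. That chain carries a formal negative charge on N6 and a formal positive charge on N2, while the reactant is drawn with no formal charges. Barriers are told in electronic energy, at B3LYP-D3(BJ)/def2-SVP; no structure was relaxed in a solvent model: each such model acts on the gas-phase geometries as they are; the zero of every barrier is the reactant at its lowest located minimum. The barrier of this step is 54.3 kcal/mol in the gas phase, 50.1 kcal/mol in a conductor-like polarizable continuum model of acetonitrile: a change of -4.2 kcal/mol. In the class as counted, 111 steps, the median of the shifts is -4.0 kcal/mol, and -5.4 kcal/mol to -2.7 kcal/mol is the span of eight in ten; this step, itself counted, lies within that span. Should a further step of the class come up, the barrier in the conductor-like model of acetonitrile is estimated as the one in the gas phase less 4.0 kcal/mol; the margin on that is 1.4 kcal/mol (so far does the span reach from its median); the margin is as wide as the shift scatters in the class and says nothing of a model's accuracy. Taking this step as the case, 54.3 kcal/mol less 4.0 kcal/mol is 50.3 kcal/mol, while the conductor-like model of acetonitrile gives 50.1 kcal/mol, so that 0.2 kcal/mol lies between the two, inside the margin; the barrier in the gas phase, left as it is, lies 4.2 kcal/mol from the value computed in the conductor-like model of acetonitrile.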